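`F[C:4]([CH2:2][O:3][CH:8]=[CH2:7])=[CH2:6]`

Two bonds carry this rearrangement: C7-C6 forms, and O3-C2 breaks. In the reactant `F[C:4]([CH2:2][O:3][CH:8]=[CH2:7])=[CH2:6]`, O3 links the methylene C2 to the vinyl carbon C8, and C8 is doubly bonded to the terminal carbon C7. On the other side of C2 stands C4, which bears the fluorine and is doubly bonded to the methylene C6. In the product `F[C:4](=[CH2:2])[CH2:6][CH2:7][CH:8]=[O:3]`, the chain runs from C4 through C6 and C7 to C8. C8-O3 rises to a double bond, giving the aldehyde group, and C2-C4 rises to a double bond as well. C7-C8 drops to a single bond, and C4-C6 drops to a single bond. The fluorine stays on C4 throughout. The whole change reads `F[C:4]([CH2:2][O:3][CH:8]=[CH2:7])=[CH2:6]>>F[C:4](=[CH2:2])[CH2:6][CH2:7][CH:8]=[O:3]`.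

At the saddle point the reacting atoms C2, O3, C8, C7, C6 and C4 form a ring of six atoms, and the shape found for it is a boat. This saddle point and the minima on both sides of it were optimised at B3LYP-D3(BJ)/def2-SVP; every other level discussed below is a single point on those structures.

What remains open is a matter of numbers. How high is the barrier at the level of the optimisation? What do the other levels give for it, and what for the reaction energy? By how much does the barrier move from one level to the next?

A convention is needed before any energy is quoted: unless something else is named, an energy here is an electronic energy at B3LYP-D3(BJ)/def2-SVP in the gas phase, and a barrier is counted from the reactant at its lowest located minimum. For the climb to the boat saddle point the calculation gives a barrier of 32.8 kcal/mol in electronic energy above the reactant at its lowest located minimum at B3LYP-D3(BJ)/def2-SVP in the gas phase. With the dispersion term left out, it gives a barrier of 35.3 kcal/mol in electronic energy above the reactant at its lowest located minimum at B3LYP/def2-SVP//B3LYP-D3(BJ)/def2-SVP in the gas phase. The second functional, with its own basis set, yields a barrier of 34.2 kcal/mol in electronic energy above the reactant at its lowest located minimum at PBE0-D3(BJ)/def2-TZVP//B3LYP-D3(BJ)/def2-SVP in the gas phase. The third functional yields a barrier of 40.0 kcal/mol in electronic energy above the reactant at its lowest located minimum at ωB97X-D/def2-SVP//B3LYP-D3(BJ)/def2-SVP in the gas phase.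

The reaction energies come next, in the same order of levels. The calculation gives a reaction energy of -19.3 kcal/mol in electronic energy between the separate, relaxed molecules of the two sides at B3LYP-D3(BJ)/def2-SVP in the gas phase. The dispersion-free variant gives a reaction energy of -18.9 kcal/mol in electronic energy between the separate, relaxed molecules of the two sides at B3LYP/def2-SVP//B3LYP-D3(BJ)/def2-SVP in the gas phase. The two remaining levels give a reaction energy of -19.8 kcal/mol in electronic energy between the separate, relaxed molecules of the two sides at PBE0-D3(BJ)/def2-TZVP//B3LYP-D3(BJ)/def2-SVP in the gas phase and a reaction energy of -20.9 kcal/mol in electronic energy between the separate, relaxed molecules of the two sides at ωB97X-D/def2-SVP//B3LYP-D3(BJ)/def2-SVP in the gas phase.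

Now the shifts of the barrier against the level of the geometries. According to the calculation, at B3LYP-D3(BJ)/def2-SVP, in electronic energy, the D3(BJ) dispersion term lowers the barrier, counted from the reactant at its lowest located minimum, by 2.5 kcal/mol. For the second functional, going from B3LYP-D3(BJ)/def2-SVP to PBE0-D3(BJ)/def2-TZVP//B3LYP-D3(BJ)/def2-SVP, in electronic energy in the gas phase, raises the barrier, counted from the reactant at its lowest located minimum, by 1.4 kcal/mol. For the third, going from B3LYP-D3(BJ)/def2-SVP to ωB97X-D/def2-SVP//B3LYP-D3(BJ)/def2-SVP, in electronic energy in the gas phase, raises the barrier, counted from the reactant at its lowest located minimum, by 7.2 kcal/mol.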